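The step under discussion is `CO[C:4](=[O:1])[CH-:5][N+:3]#[C:6]c1ccc(F)cc1>>CO[c:4]1[o:1][c:6](-c2ccc(F)cc2)[n:3][cH:5]1`. On the left, C6 carries a fluorophenyl ring and is triply bonded to N3, which bears a formal positive charge. N3 is joined to C5, a carbon with one hydrogen and a formal negative charge. C5 holds the ester group, whose carbonyl carbon C4 bears a methoxy group and the carbonyl oxygen O1.

The step drawn here, read from left to right, is a ring closure of a C-acyl nitrile ylide to an oxazole.

One bond is drawn as new: C6-O1 forms, and the chain of O1, C4, C5, N3 and C6 closes on itself. No bond is drawn as broken. The product holds a five-membered ring. The remaining change lies in bonds already present: C4-O1 drops to a single bond, C5-C4 rises to a double bond, and C6-N3, drawn triple on the left, stands in the ring on the right.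

The structures alone leave the course of this change open. How close has O1 come to C6 at the transition state? How far have the carbonyl bond and the triple bond moved by then? What happens to the charge at the two ends of the new bond? How high is the barrier, and where does the step end?

For the analysis of the bonds, the bond orders are of Wiberg's kind, in the IAO basis and the charges are IAO charges, at B3LYP-D3(BJ)/def2-SVP. The optimised structures have C6-O1 measuring 2.26 Å at the transition state and C6-O1 measuring 1.38 Å at the product end of the path. In bond order, the saddle point shows a C6-O1 bond order of 0.22 at the transition state, and C6-O1 has covered 18% of the way to its product bond order. The neighbouring bonds at that point have a C4-O1 bond order of 1.52, a C5-C4 bond order of 1.21 and a C6-N3 bond order of 2.12. The saddle point is early, and along the path the bonds change in one stage.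

Now the charges. The carbon end of the new bond goes from a charge of 0.02 e on C6 at the reactant end of the path to a charge of 0.23 e on C6 at the transition state. The oxygen end goes from a charge of -0.49 e on O1 at the reactant end of the path to a charge of -0.51 e on O1 at the transition state.

What does reaching this saddle point cost? Unless the sentence names something else, read every energy as free energy (low modes after Grimme, 1 M) at M06-2X/def2-TZVP on geometries from B3LYP-D3(BJ)/def2-SVP in the gas phase and every barrier as measured from the reactant at its lowest located minimum. The calculation gives an 8.6 kcal/mol barrier at M06-2X/def2-TZVP//B3LYP-D3(BJ)/def2-SVP in the gas phase, in free energy (low modes after Grimme, 1 M), above the reactant at its lowest located minimum. A continuum treatment of the surroundings adds a further figure: the barrier, counted from the reactant at its lowest located minimum, rises by 2.4 kcal/mol on the way from the gas phase into the SMD (solvation model based on density) continuum model of acetonitrile, at B3LYP-D3(BJ)/def2-SVP, in electronic energy.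

Where does the step end? Its balance is a reaction energy of -26.6 kcal/mol at M06-2X/def2-TZVP//B3LYP-D3(BJ)/def2-SVP in the gas phase, in free energy (low modes after Grimme, 1 M), between the reactant and the product, each at its lowest located minimum.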